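The bonds that have to be made in `Fc1ccc([C:4]#[N+:8][CH2-:9])cc1.COC[C:5]#[N:6]>>COC[C:5]1=[N:6][CH2:9][N:8]=[C:4]1c1ccc(F)cc1` are C4-C5 and C9-N6. The step drawn here, read from left to right, is a 1,3-dipolar cycloaddition of a nitrile ylide to a cyano group. The left side holds two molecules. The ylide is drawn as a chain of three atoms, with a carbon-nitrogen triple bond, a positive formal charge on the central N8 and a negative formal charge on C9. That methylene end, C9, carries two hydrogens, and the opposite end, C4, bears a para-fluorophenyl group. The second molecule is methoxyacetonitrile, in which C5 bears a methoxymethyl group and N6 is a terminal atom with no substituent. The right side holds one molecule, uncharged as drawn, built on a five-membered ring of three carbon atoms and two nitrogen atoms. The new bond C4-C5 is a carbon-carbon single bond between the aryl-bearing carbon of the ylide and the nitrile carbon. The new bond C9-N6 links the methylene end of the ylide to the nitrile nitrogen, which places C9 between the two ring nitrogens. No bond is drawn as broken outright; what is gone on the right is one of the three links in each triple bond. C5-N6 is a triple bond on the left and a double bond on the right, and the carbon-nitrogen triple bond of the ylide likewise appears as a ring double bond. The formal charges on N8 and C9 are absent from the product as drawn. Energies, geometries and harmonic frequencies alike come from B3LYP-D3(BJ)/def2-SVP, gas phase; for both reaction energies the reactant side's energy is taken off the product side's: a difference between the separate, relaxed molecules of the two sides; throughout this class two molecules become one; 298.15 K, every species an ideal gas at 1 atm. The correction of this step is +19.6 kcal/mol: its reaction energy is -64.4 kcal/mol in electronic energy and -44.8 kcal/mol in free energy. +15.6 kcal/mol is the entropy term by itself: two freely moving molecules have become one, which trades translation and rotation for vibration; the rest of the correction, +4.0 kcal/mol, is zero-point energy and thermal enthalpy. Leaving the class aside and counting all 22,021 computed steps in which two molecules become one, none larger than 28 non-hydrogen atoms, the middle one of the corrections is +18.1 kcal/mol; four in five stay between +16.1 kcal/mol and +19.7 kcal/mol; without a class to go by, the estimate is the electronic reaction energy plus 18.1 kcal/mol, give or take 2.0 kcal/mol. That margin comes from the classes counted, most of them cycloadditions, and does not hold for every class: many steps that join two molecules add only about 15 kcal/mol. +18.8 kcal/mol is the median correction of 39 counted steps of this one class; four in five of them lie from +18.3 kcal/mol to +19.8 kcal/mol; this step's own correction lies inside that range. Knowing the class sharpens the estimate: add 18.8 kcal/mol to the electronic reaction energy of a further step to reach the one in free energy, margin 1.0 kcal/mol, that range's farthest reach from its median; the two margins come from how far the corrections scatter; the error of the level itself is in neither. The coarser rule, worked on this step, gives -46.3 kcal/mol where the calculation has -44.8 kcal/mol: 1.5 kcal/mol apart, inside the coarser rule's margin of 2.0 kcal/mol. By the class's rule the estimate is -64.4 kcal/mol plus 18.8 kcal/mol, or -45.6 kcal/mol: a gap of 0.8 kcal/mol to the computed -44.8 kcal/mol, inside that rule's margin of 1.0 kcal/mol; the nearer estimate is the class's.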